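Question: which bonds change in this step, and what does the calculation give for it?

In `CC(C)C[C:2](=[O:8])[SiH:4](C)C>>CC(C)C[C:2][O:8][SiH:4](C)C`, C2 on the left carries O8 through a double bond, an isobutyl group through its methylene carbon, and Si4, which itself bears one hydrogen and two methyl groups.

As drawn, from left to right, this step is a 1,2-shift of silicon from carbon to oxygen in an acylsilane.

In the reactant, O8 is a terminal atom bound to C2 alone, and C2 has three neighbours. The molecule on the right is a siloxycarbene: C2 is drawn with two neighbours, the methylene carbon and O8, and it carries no hydrogen. O8 stands between C2 and Si4 there, bound to both. Reactant and product are isomers, and both are neutral as drawn. Si4-O8 forms as a new bond, Si4-C2 breaks, and C2-O8 drops to a single bond.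

The geometries come from B3LYP-D3(BJ)/def2-SVP and stay the same at both levels; by reaction energy is meant the difference between the reactant and the product, each at its lowest located minimum; the comparison is of electronic energies in the gas phase.

This step's reaction energy is 31.9 kcal/mol at B3LYP-D3(BJ)/def2-SVP and 25.4 kcal/mol at ωB97M-V/def2-TZVP; the shift is -6.5 kcal/mol.

For this class (105 counted steps), the median shift is -6.6 kcal/mol and eight of ten fall between -6.9 kcal/mol and -6.3 kcal/mol; among those counted, this step lies inside that span.

Given a further step of the class, its reaction energy at B3LYP-D3(BJ)/def2-SVP less 6.6 kcal/mol stands for the one at ωB97M-V/def2-TZVP, give or take 0.3 kcal/mol, as far as that span reaches from the median; it is the shift's spread that the margin measures: how near either level comes to the true value is another matter.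

This step by the rule: 31.9 kcal/mol less 6.6 kcal/mol comes to 25.3 kcal/mol, against 25.4 kcal/mol at ωB97M-V/def2-TZVP, 0.1 kcal/mol away, inside the margin.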